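`CC(=O)O[C:4]1=[C:3](C)[CH2:2][O:9][C:5](=O)[CH2:8]1>>CC(=O)O[C:4]([C:3](C)=[CH2:2])=[CH2:8].O=[C:5]=[O:9]`

`C[C:3]1=[C:4](C(F)(F)F)[CH2:8][C:5](=O)[O:9][CH2:2]1>>C[C:3]([C:4](C(F)(F)F)=[CH2:8])=[CH2:2].O=[C:5]=[O:9]`

Each of the two reactions drawn here, read from left to right, is a retro-hetero-Diels-Alder loss of carbon dioxide from a 3,6-dihydro-2-pyranone to a diene.

The single change between the two structures is the group on C4: the acetoxy member carries an acetoxy group there, attached through its ester oxygen, and the trifluoromethyl member carries a trifluoromethyl group, attached through its carbon. Everything else in the two reactants is drawn alike. Each reactant is a cyclic ester with a ring of six atoms, five carbons and one oxygen. Around the ring, C4 is double-bonded to C3, C3 carries a methyl group and is joined to the methylene carbon C2, C2 is bound to the ring oxygen O9, O9 to the carbonyl carbon C5, C5 to the methylene carbon C8, and C8 to C4. In both reactions two bonds break, C8-C5 and C2-O9. O9-C5, C8-C4 and C3-C2 each rise to a double bond, and C4-C3 drops to a single bond. The changed group stands on C4, an atom of neither breaking bond, directly next to C8, one end of the breaking C8-C5 bond. The products are carbon dioxide, built from C5, its carbonyl oxygen and O9, and a diene with the carbon chain C2, C3, C4, C8, which keeps the methyl group on C3 and the changed group on C4.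

Both members' barriers are counted from the reactant at its lowest located minimum; the geometries come from B3LYP-D3(BJ)/def2-SVP for both levels; which barrier is the lower is said only for gaps over 1.0 kcal/mol; the numbers compared are electronic energies in the gas phase.

The acetoxy member's barrier stands at 39.4 kcal/mol and the trifluoromethyl member's at 43.9 kcal/mol at B3LYP-D3(BJ)/def2-SVP; the acetoxy member's is the lower by 4.5 kcal/mol.

At ωB97M-V/def2-TZVP one finds a barrier of 44.5 kcal/mol for the acetoxy member and of 50.1 kcal/mol for the trifluoromethyl member; between the two lies a gap of 5.6 kcal/mol, the acetoxy member being the lower.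

The barriers move by +5.1 kcal/mol for the acetoxy member and by +6.2 kcal/mol for the trifluoromethyl member between B3LYP-D3(BJ)/def2-SVP and ωB97M-V/def2-TZVP; the trifluoromethyl member's barrier less the acetoxy member's makes a gap of +4.5 kcal/mol before the change and of +5.6 kcal/mol after, a move of 1.1 kcal/mol.

Among 387 counted pairs that 306 reactions of the class form, barriers move by 5.7 kcal/mol in the median, gaps by 0.6 kcal/mol, each taken without its sign; in eight of ten pairs the gap moves by 1.3 kcal/mol at most; 267 of the pairs have a gap that is called at B3LYP-D3(BJ)/def2-SVP: at ωB97M-V/def2-TZVP the order is kept in 226 of these, turned round in none and too close to call in 41; the count holds this pair too.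

For a further pair of this class, take the gap at B3LYP-D3(BJ)/def2-SVP as the estimate of the gap at ωB97M-V/def2-TZVP, usually to within 1.3 kcal/mol; a single barrier is another matter: its median move, 5.7 kcal/mol, is at least twice the gap's, 0.6 kcal/mol; none of these numbers says how accurate either level is.

This pair's gap moves by 1.1 kcal/mol, within the 1.3 kcal/mol that eight of ten keep; the order of the two holds, with the acetoxy member the lower at B3LYP-D3(BJ)/def2-SVP as at ωB97M-V/def2-TZVP.

How often such an estimate holds was counted on some computed cases of the class; for further cases it may hold less often.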